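`CC(=O)[N:1]=[S@@:2](C(C)C)[CH2:3][C:7](C)=[CH2:6]`

The sulfur S2 bears an isopropyl group, a double bond to N1 and the methylene carbon C3. N1 carries an acetyl group. C3 leads to C7, which holds a methyl group and a double bond to the methylene end C6. The reaction as drawn is `CC(=O)[N:1]=[S@@:2](C(C)C)[CH2:3][C:7](C)=[CH2:6]>>CC(=O)[N:1]([CH2:6][C:7](C)=[CH2:3])[S:2]C(C)C`.

As drawn, from left to right, this step is a [2,3] rearrangement of an allyl sulfilimine to an N-allyl sulfenamide.

C6-N1 forms and C3-S2 breaks in the same step, while C6-C7 drops to a single bond and C7-C3 rises to a double bond. From the structures one would expect N1 to attack C6 in a single concerted event. The forecaster reasoned that the acetyl group would damp the nucleophilicity of N1 and raise the barrier. The isopropyl group should be mostly a spectator. The forecaster argued that a weak sulfur-nitrogen double bond and a carbon-sulfur bond would give way to a strong carbon-nitrogen bond and a normal sulfur-nitrogen single bond. The acetyl group should also stabilize the amide-like product. The forecaster concluded that the step would release energy and still need a pericyclic barrier to be crossed.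

For the energies that now enter, unless something else is named, barriers are counted from the reactant at its lowest located minimum and given in electronic energy, in the gas phase, at ωB97M-V/def2-TZVP//B3LYP-D3(BJ)/def2-SVP. The saddle point of this step lies at a 25.2 kcal/mol barrier above the reactant at its lowest located minimum, in electronic energy at ωB97M-V/def2-TZVP//B3LYP-D3(BJ)/def2-SVP in the gas phase. The blind forecast of 22.0 kcal/mol for the barrier in electronic energy above the reactant at its lowest located minimum at ωB97M-V/def2-TZVP//B3LYP-D3(BJ)/def2-SVP in the gas phase came out 3.2 kcal/mol too low.

How does that number read in other kinds of energy? The zero-point correction brings a 24.2 kcal/mol barrier above the reactant at its lowest located minimum, in electronic energy with zero-point energy at ωB97M-V/def2-TZVP//B3LYP-D3(BJ)/def2-SVP in the gas phase. Enthalpy brings a 23.9 kcal/mol barrier above the reactant at its lowest located minimum, in enthalpy at ωB97M-V/def2-TZVP//B3LYP-D3(BJ)/def2-SVP in the gas phase. The harmonic free energy brings a 25.1 kcal/mol barrier above the reactant at its lowest located minimum, in free energy (harmonic, 1 atm) at ωB97M-V/def2-TZVP//B3LYP-D3(BJ)/def2-SVP in the gas phase. The low-mode treatment gives a 24.7 kcal/mol barrier above the reactant at its lowest located minimum, in free energy (low modes after Grimme, 1 atm) at ωB97M-V/def2-TZVP//B3LYP-D3(BJ)/def2-SVP in the gas phase.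

The standard state of a free energy of dissolved species is the reference concentration to which every species is referred. With the molar state, the harmonic route shows a 25.1 kcal/mol barrier above the reactant at its lowest located minimum, in free energy (harmonic, 1 M) at ωB97M-V/def2-TZVP//B3LYP-D3(BJ)/def2-SVP in the gas phase. The low-mode route, with that state again, leads to a 24.7 kcal/mol barrier above the reactant at its lowest located minimum, in free energy (low modes after Grimme, 1 M) at ωB97M-V/def2-TZVP//B3LYP-D3(BJ)/def2-SVP in the gas phase.

A second starting point for the count is the minimum at the reactant end of the path. From there the calculation has a 23.8 kcal/mol barrier above the minimum at the reactant end of the path, in electronic energy at ωB97M-V/def2-TZVP//B3LYP-D3(BJ)/def2-SVP in the gas phase.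

The step leads on to the sulfenamide. The path shows a reaction energy that comes to -17.5 kcal/mol between the minima at the two ends of the path, in electronic energy at ωB97M-V/def2-TZVP//B3LYP-D3(BJ)/def2-SVP in the gas phase. The optimised structures show a reaction energy that comes to -24.2 kcal/mol between the minima at the two ends of the path, in electronic energy at B3LYP-D3(BJ)/def2-SVP in the gas phase. The calculation has a reaction energy that comes to -20.2 kcal/mol between the reactant and the product, each at its lowest located minimum, in electronic energy at ωB97M-V/def2-TZVP//B3LYP-D3(BJ)/def2-SVP in the gas phase. The blind forecast of -25.0 kcal/mol for the reaction energy in electronic energy between the reactant and the product, each at its lowest located minimum at ωB97M-V/def2-TZVP//B3LYP-D3(BJ)/def2-SVP in the gas phase came out 4.8 kcal/mol too low.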